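`O[O:5][C:7](=[O:6])[C:8](O)=[CH2:2]`

Before any number is believed, the bonds have to be named. C2-O5 forms and C7-O5 breaks: the hydroperoxy oxygen O5 leaves the carbonyl carbon C7 and arrives at the methylene carbon C2. In the drawn structures C8-C2 drops to a single bond and C7-C8 rises to a double bond. The reactant is `O[O:5][C:7](=[O:6])[C:8](O)=[CH2:2]` and the product is `O[O:5][CH2:2][C:8](O)=[C:7]=[O:6]`, where C7 carries two double bonds, one to C8 and one to O6. The hydroxyl group on C8 and the outer hydroxyl of the peroxy unit are the same on both sides.

What does the saddle point look like? O5, C7, C8 and C2 form a ring of four reacting atoms there, and O6 stands outside that ring on C7.

What has to be known next? How high is the barrier of this shift of O5, and what does the answer depend on? A barrier is always a barrier at some level, and the convention has to be fixed before the number: unless something else is named, an energy here is an electronic energy at B3LYP-D3(BJ)/def2-SVP in the gas phase, and a barrier is counted from the minimum at the reactant end of the path. The saddle point and the minima on both sides were optimised at B3LYP-D3(BJ)/def2-SVP; every other level is a single point on those structures.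

For the geometry's own level the calculation finds a barrier in electronic energy above the minimum at the reactant end of the path at B3LYP-D3(BJ)/def2-SVP in the gas phase that comes to 71.5 kcal/mol. And the energy between the two ends? Here the same calculation has a reaction energy of 31.6 kcal/mol in electronic energy between the minima at the two ends of the path at B3LYP-D3(BJ)/def2-SVP in the gas phase.

What is left when the same method is taken without its dispersion term? The single points yield a barrier in electronic energy above the minimum at the reactant end of the path at B3LYP/def2-SVP//B3LYP-D3(BJ)/def2-SVP in the gas phase that comes to 71.7 kcal/mol. Against the geometry's own level, in electronic energy in the gas phase, the change from B3LYP-D3(BJ)/def2-SVP to B3LYP/def2-SVP//B3LYP-D3(BJ)/def2-SVP moves the barrier, counted from the minimum at the reactant end of the path, by 0.2 kcal/mol, which counts as about the same. The two ends of the path are then separated by a reaction energy of 31.4 kcal/mol in electronic energy between the minima at the two ends of the path at B3LYP/def2-SVP//B3LYP-D3(BJ)/def2-SVP in the gas phase.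

What does the third level say of the very same structures? Computed there is a barrier in electronic energy above the minimum at the reactant end of the path at M06-2X/def2-TZVP//B3LYP-D3(BJ)/def2-SVP in the gas phase that comes to 76.2 kcal/mol. The ends of the path come with a reaction energy of 28.4 kcal/mol in electronic energy between the minima at the two ends of the path at M06-2X/def2-TZVP//B3LYP-D3(BJ)/def2-SVP in the gas phase. As for the shift, in electronic energy in the gas phase, the change from B3LYP-D3(BJ)/def2-SVP to M06-2X/def2-TZVP//B3LYP-D3(BJ)/def2-SVP raises the barrier, counted from the minimum at the reactant end of the path, by 4.6 kcal/mol.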